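`CC[C:8]1=[CH:1][CH2:2][S:4](=O)(=O)[CH2:6]1`

The ring as drawn has five atoms: the sulfur S4, the methylene carbons C2 and C6 on either side of it, and the alkene carbons C1 and C8. S4 carries two oxygens. An ethyl group sits on C8, which is bonded to C6, while C1 carries a hydrogen and is bonded to C2. So each carbon on sulfur has a different neighbour: C6 stands next to the carbon with the ethyl group, C2 next to the carbon with the hydrogen.

C2-S4 and C6-S4 break, and the sulfur leaves with its two oxygens as `O=S=O`. C2-C1 rises to a double bond, C8-C6 rises to a double bond, and C1-C8 drops to a single bond, which leaves the diene `C=CC(=C)CC`. How high is the barrier to this step, what is its reaction energy, and how far do both numbers differ from level to level?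

The saddle point and the minima on both sides were optimised at B3LYP-D3(BJ)/def2-SVP in the gas phase, and each further level is a single point on those structures. To begin, what follows is electronic energy at B3LYP-D3(BJ)/def2-SVP in the gas phase wherever nothing else is named, with each barrier counted from the reactant at its lowest located minimum. The calculation assigns the step a barrier in electronic energy above the reactant at its lowest located minimum at B3LYP-D3(BJ)/def2-SVP in the gas phase that comes to 19.6 kcal/mol. With it goes a reaction energy of 8.8 kcal/mol in electronic energy between the separate, relaxed molecules of the two sides at B3LYP-D3(BJ)/def2-SVP in the gas phase.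

The first single point comes next. The step now has a barrier in electronic energy above the reactant at its lowest located minimum at B3LYP/6-31G(d)//B3LYP-D3(BJ)/def2-SVP in the gas phase that comes to 23.5 kcal/mol. Beside it stands a reaction energy of 6.8 kcal/mol in electronic energy between the separate, relaxed molecules of the two sides at B3LYP/6-31G(d)//B3LYP-D3(BJ)/def2-SVP in the gas phase. Going from B3LYP-D3(BJ)/def2-SVP to B3LYP/6-31G(d)//B3LYP-D3(BJ)/def2-SVP, in electronic energy in the gas phase, raises the barrier, counted from the reactant at its lowest located minimum, by 3.9 kcal/mol.

The next level keeps the functional of the optimisation and changes the basis set. Here the step has a barrier in electronic energy above the reactant at its lowest located minimum at B3LYP-D3(BJ)/def2-TZVP//B3LYP-D3(BJ)/def2-SVP in the gas phase that comes to 25.8 kcal/mol. Its partner is a reaction energy of 14.3 kcal/mol in electronic energy between the separate, relaxed molecules of the two sides at B3LYP-D3(BJ)/def2-TZVP//B3LYP-D3(BJ)/def2-SVP in the gas phase. Going from B3LYP-D3(BJ)/def2-SVP to B3LYP-D3(BJ)/def2-TZVP//B3LYP-D3(BJ)/def2-SVP, in electronic energy in the gas phase, raises the barrier, counted from the reactant at its lowest located minimum, by 6.2 kcal/mol.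

Now comes a different functional, in two basis sets. The first of these pairs gives the step a barrier in electronic energy above the reactant at its lowest located minimum at M06-2X/6-311+G(d,p)//B3LYP-D3(BJ)/def2-SVP in the gas phase that comes to 28.8 kcal/mol. Alongside stands a reaction energy of 14.8 kcal/mol in electronic energy between the separate, relaxed molecules of the two sides at M06-2X/6-311+G(d,p)//B3LYP-D3(BJ)/def2-SVP in the gas phase. Going from B3LYP-D3(BJ)/def2-SVP to M06-2X/6-311+G(d,p)//B3LYP-D3(BJ)/def2-SVP, in electronic energy in the gas phase, raises the barrier, counted from the reactant at its lowest located minimum, by 9.2 kcal/mol.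

The second basis set remains. The step then shows a barrier in electronic energy above the reactant at its lowest located minimum at M06-2X/def2-TZVP//B3LYP-D3(BJ)/def2-SVP in the gas phase that comes to 32.7 kcal/mol. Next to it is a reaction energy of 18.2 kcal/mol in electronic energy between the separate, relaxed molecules of the two sides at M06-2X/def2-TZVP//B3LYP-D3(BJ)/def2-SVP in the gas phase. Going from B3LYP-D3(BJ)/def2-SVP to M06-2X/def2-TZVP//B3LYP-D3(BJ)/def2-SVP, in electronic energy in the gas phase, raises the barrier, counted from the reactant at its lowest located minimum, by 13.0 kcal/mol.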